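Let us put the two partners on the board: the ring `COC(=O)[C:2]1=[CH:1]C[CH:7]=[CH:8]1` and the aldehyde `c1coc([CH:5]=[O:9])n1`. The ring carries a methoxycarbonyl group on C2, and the aldehyde carbon C5 carries the oxazole ring. C1 and C7 are the two ends of the diene, with a methylene carbon between them in the five-membered ring. Drawn out, the reaction is `COC(=O)[C:2]1=[CH:1]C[CH:7]=[CH:8]1.c1coc([CH:5]=[O:9])n1>>COC(=O)[C:2]1=[CH:8][C@@H:7]2C[C@H:1]1[C@H:5](c1ncco1)[O:9]2`. Two bonds form, C1-C5 and C7-O9, and C2-C8 rises to a double bond, while C1-C2, C7-C8 and C5-O9 drop to single bonds.

Our one change swaps the methoxycarbonyl group on C2 for a methyl group, which gives the ring `C[C:2]1=[CH:1]C[CH:7]=[CH:8]1`. C2 itself gains no new bond. It stands next to C1, an atom that does.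

The forecaster reasoned that the aldehyde would take up electron density from the diene. It expected the methyl group to push density toward C1, the atom that would attack C5. It expected the ester group to pull density out of the diene and away from C1. It thought the size of the ester group would add a further cost beside C1-C5. The forecaster concluded that the methyl member would have the lower barrier, and it guessed a size for the gap.

The level is ωB97M-V/def2-TZVP//B3LYP-D3(BJ)/def2-SVP in the gas phase, the energies are given in electronic energy and a barrier is counted from the separated molecules, unless something else is named. The blind forecast that the methyl member would have the lower barrier holds: the barrier in electronic energy above the separated molecules at ωB97M-V/def2-TZVP//B3LYP-D3(BJ)/def2-SVP in the gas phase for the methyl member, 14.2 kcal/mol, is lower than that for the methoxycarbonyl member, 16.2 kcal/mol. On the size of the gap, the blind forecast of 3.0 kcal/mol for the gap by which the methyl member would lie below the other, both barriers taken in electronic energy above the separated molecules at ωB97M-V/def2-TZVP//B3LYP-D3(BJ)/def2-SVP in the gas phase, came out 1.0 kcal/mol too large, which counts as a hit. Set side by side, the barrier in electronic energy above the separated molecules at ωB97M-V/def2-TZVP//B3LYP-D3(BJ)/def2-SVP in the gas phase of the methoxycarbonyl member lies 2.0 kcal/mol above that of the methyl member.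

Now we turn to the two transition states, and we need our terms: by bond order is meant the Wiberg bond order in the IAO basis, by charge the IAO charge, at B3LYP-D3(BJ)/def2-SVP. The group stands next to C1. The bond to ask about is C1-C5, then C7-O9, and we also want the charges on the atoms that these bonds join. The two members are about the same in the share of its change in bond order that C1-C5 has made, the share of its change in bond order that C7-O9 has made, the charge on C1, the charge on C7 and the charge on C5, all at the transition state. The oxygen carries a charge of -0.46 e on O9 at the transition state of the methyl member, beside a charge of -0.44 e on O9 at the transition state of the methoxycarbonyl member. Along the path, the transition state is central in both members.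

Where does the step end? The reaction energy in electronic energy between the separate, relaxed molecules of the two sides at ωB97M-V/def2-TZVP//B3LYP-D3(BJ)/def2-SVP in the gas phase for the methyl member, -14.6 kcal/mol, and that for the methoxycarbonyl member, -14.1 kcal/mol, are about the same.

We close on a second pair of barriers: the barrier in electronic energy above the separated molecules at B3LYP-D3(BJ)/def2-SVP in the gas phase for the methyl member, 12.0 kcal/mol, and that for the methoxycarbonyl member, 12.9 kcal/mol, are about the same.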